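`C/[N:2]=[N+:1](\C)[N-:5]C(=O)C(F)(F)F.Cl[C:3]#[CH:4]>>C[N:2]1[N:1](C)[N:5](C(=O)C(F)(F)F)[C:3](Cl)=[CH:4]1`

`CC[N-:5]/[N+:1](C)=[N:2]/C.Cl[C:3]#[CH:4]>>CC[N:5]1[N:1](C)[N:2](C)[CH:4]=[C:3]1Cl`

As drawn, from left to right, either reaction is a 1,3-dipolar cycloaddition of an azimine to an alkyne.

Both reactions use the same alkyne, which carries chlorine on C3 and hydrogen on C4, and both azimines are built on a chain of N2, N1 and N5. In each azimine, N2 carries a methyl group and is drawn with a double bond to N1; N1 carries a second methyl group and the formal positive charge; N5, at the other end of the chain, carries the formal negative charge. In the trifluoroacetyl member and the ethyl member alike, N2-C4 forms and N5-C3 forms, joining N2 to the hydrogen-bearing carbon and N5 to the chlorine-bearing carbon. N2-N1 drops to a single bond, and C4-C3 drops to a double bond. No bond is drawn as breaking. The one group that is changed stands directly on N5, an atom of the new bond N5-C3: the trifluoroacetyl member has a trifluoroacetyl group there, joined through its carbonyl carbon, and the ethyl member has an ethyl group, joined through its methylene carbon. Each product is a five-membered ring of N1, N2, C4, C3 and N5, which keeps all its substituents and holds no formal charge.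

The kind of energy and the medium stay the same throughout: electronic energy, in the gas phase; at 1.0 kcal/mol or less a gap counts as too close to call; each structure is the one optimised at B3LYP-D3(BJ)/def2-SVP, whatever the level of its energy; for either member a barrier is the height above the separated molecules. The barriers at B3LYP-D3(BJ)/def2-SVP are 8.3 kcal/mol for the trifluoroacetyl member and 13.0 kcal/mol for the ethyl member: the trifluoroacetyl member has the lower barrier, by 4.7 kcal/mol. The trifluoroacetyl member comes to a barrier of 13.9 kcal/mol at ωB97M-V/def2-TZVP, the ethyl member to one of 17.2 kcal/mol: the trifluoroacetyl member has the lower barrier, by 3.3 kcal/mol. With the change of level the trifluoroacetyl member's barrier moves by +5.6 kcal/mol and the ethyl member's by +4.2 kcal/mol; the ethyl member's barrier less the trifluoroacetyl member's makes a gap of +4.7 kcal/mol before the change and of +3.3 kcal/mol after, a move of 1.4 kcal/mol. Among 354 counted pairs that 297 reactions of the class form, barriers move by 6.0 kcal/mol in the median, gaps by 0.5 kcal/mol, each taken without its sign; in eight of ten pairs the gap moves by 1.6 kcal/mol at most; of the 213 pairs with a called gap at B3LYP-D3(BJ)/def2-SVP the order is the same at ωB97M-V/def2-TZVP for 187, the other way round for 1 and too close to call for 25; this pair is one of those counted. With a further pair of the class in view, the gap at B3LYP-D3(BJ)/def2-SVP stands for the gap at ωB97M-V/def2-TZVP, give or take 1.6 kcal/mol in eight cases of ten; a single barrier is another matter: its median move, 6.0 kcal/mol, is at least twice the gap's, 0.5 kcal/mol; these numbers leave aside how near either level comes to the truth. This pair's own move of the gap, 1.4 kcal/mol, lies within the 1.6 kcal/mol that covers eight cases of ten; the order of the two holds, with the trifluoroacetyl member the lower at B3LYP-D3(BJ)/def2-SVP as at ωB97M-V/def2-TZVP.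

How often such an estimate holds was counted on some computed cases of the class; for further cases it may hold less often.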